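What do the two molecules carry at the atoms that react? The reaction as drawn is `N#CC[N:8]=[N+:6]=[N-:7].C[Se][CH:2]=[CH2:9]>>C[Se][C@H:2]1[N:8](CC#N)[N:6]=[N:7][CH2:9]1`. In the azide, `N#CC[N:8]=[N+:6]=[N-:7]`, N8 carries a cyanomethyl group, a methylene carbon bonded to the cyano group. N6 is bonded to N8 and N7 and bears the formal positive charge. N7 is the terminal nitrogen, bears the formal negative charge and has no substituent. In the alkene, `[CH2:9]=[CH:2][Se]C`, C2 carries one hydrogen and a selenium atom, and that selenium bears a methyl group. C9 is a methylene end with two hydrogens.

As drawn, from left to right, this step is a 1,3-dipolar cycloaddition of an azide to an alkene.

Which atoms are joined? The product, `C[Se][C@@H:2]1[CH2:9][N:7]=[N:6][N:8]1CC#N`, links each end of the azide chain to one alkene carbon. N8, the nitrogen with the cyanomethyl group, is bonded to C2, the carbon with the selenium group. N7, the bare terminal nitrogen, is bonded to C9, the methylene end. Two bonds form, N8-C2 and N7-C9, and no bond breaks.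

What becomes of the bonds already there? N8-N6 is drawn double in the azide and drops to a single bond. C2-C9 is drawn double in the alkene and drops to a single bond. N6-N7 is drawn double on both sides of the reaction, so the drawing alone gives it no change. The formal charges on N6 and N7 stand in the azide and are absent from the product.

What does the product look like? It has a five-membered ring, running C2, N8, N6, N7, C9 and back to C2. The selenium group and the cyanomethyl group now stand on neighbouring ring atoms, C2 and N8. C2 bears four different neighbours, selenium, hydrogen, N8 and C9, and the product is drawn with one configuration there. C9 remains a methylene carbon, now in the ring.

What shape do the reacting atoms take on the way? At the saddle point, the reacting atoms form a ring of five atoms.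

How far a bond has come means the share that it has made of its change in Wiberg bond order between the path's two ends; energies are electronic, at B3LYP-D3(BJ)/def2-SVP, in the gas phase, counted from the complex of the two partners. The step has a barrier of 18.6 kcal/mol and a reaction energy of -24.0 kcal/mol. The saddle point in numbers: N8-C2 2.24 Å (bond order 0.28) and N7-C9 2.09 Å (bond order 0.40).

On the mean the two forming bonds have come 34% of their way at the saddle point; the 434 steps of its class computed alike show a median of 35%, eight of ten between 26% and 39%: this step lies inside that span. Up to a reaction energy of -21.0 kcal/mol, their median, these steps make up the more downhill half, with saddle points at a median of 34%; the other half at 37%: in this class the bonds have come less far at the saddle points of the more downhill steps; this step is of the more downhill half. Three classes, computed alike and ordered by their median reaction energies, each with that median and, behind it, the median of how far the bonds have come at its saddle points: a 1,3-dipolar cycloaddition of an azomethine ylide to an alkyne, 123 steps: -67.2 kcal/mol, 21%; this step's class, 434 steps: -21.0 kcal/mol, 35%; a cheletropic loss of carbon monoxide from a cyclic ketone to a diene, 333 steps: +28.4 kcal/mol, 58%. Within 9 points of the median of this step's class: there lie eight of ten or more of its steps, and so much a next step of the class has to allow for; less far the more downhill that next step is.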